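Two bonds have to form and two have to break in `FC(F)[CH2:5][OH:3].C/[N:6]=[CH:4]/c1ccco1>>FC(F)[CH:5]=[O:3].C[NH:6][CH2:4]c1ccco1`: H3-N6 and H5-C4 form, O3-H3 and H5-C5 break. The step drawn here, read from left to right, is an uncatalysed transfer of two hydrogens from an alcohol to an imine. Take the left side atom by atom, and keep your finger on the labels. In `[OH:3][CH2:5]C(F)F` you find O3 carrying H3, and C5 carrying H5, a second hydrogen and the difluoromethyl group. In `C/[N:6]=[CH:4]/c1ccco1` you find N6 carrying the methyl group and no hydrogen, while C4 carries one hydrogen and the furan ring. C4 and N6 are joined by a double bond, C5 and O3 by a single bond. So H3 has to pass from O3 to N6, and H5 has to pass from C5 to C4. H3 and H5 start on different atoms and end on different atoms, so follow both.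

Now check the right side. In `[O:3]=[CH:5]C(F)F` O3 has lost H3 and C5 has lost H5, and C5-O3 rises to a double bond. In `C[NH:6][CH2:4]c1ccco1` N6 holds the former H3, C4 holds the former H5 next to its old hydrogen, and C4-N6 drops to a single bond. The furan ring, the methyl group and the difluoromethyl group appear unchanged on both sides, so you can leave them out of the bookkeeping.

Two conventions for everything that comes next. The level is B3LYP-D3(BJ)/def2-SVP in the gas phase, the energies are given in electronic energy and a barrier is counted from the complex of the two partners, unless something else is named. The bond orders are of Wiberg's kind, in the IAO basis.

Now put your eye on H3 between O3 and N6, and on H5 between C5 and C4. Keep two lengths in view for each hydrogen: one to the atom it leaves, one to the atom it reaches. 24% into the stretch of the path in which the bonds change, the electronic energy at B3LYP-D3(BJ)/def2-SVP in the gas phase stands at 31.3 kcal/mol above the complex of the two partners; H5-C4 is 1.73 Å long (bond order 0.13), H3-N6 is 1.24 Å long (0.47), H5-C5 is 1.15 Å long (0.78), O3-H3 is 1.27 Å long (0.42).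

Where does the transition state lie? The transition state is reached at 45% of the stretch of the path in which the bonds change. How high is that point? The climb comes out as a barrier that comes to 35.9 kcal/mol above the complex of the two partners, in electronic energy at B3LYP-D3(BJ)/def2-SVP in the gas phase. Beside it stands a barrier that comes to 40.4 kcal/mol above the complex of the two partners, in electronic energy at ωB97M-V/def2-TZVP//B3LYP-D3(BJ)/def2-SVP in the gas phase. How far have the four bonds come there, on average? At the transition state the four forming and breaking bonds stand, on average, at 60% of their change in bond order; under 40% counts as early and over 60% as late, so it is central; the per cent of the stretch measures something else, the place on the way.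

Do the bonds change together, or one after the other? Along the path O3-H3 changes before H5-C4, and along the path H3-N6 changes before H5-C5. Along the path the bonds change in one stage.

Now keep your eye on H5, with C5 on one side and C4 on the other. 52% into the stretch of the path in which the bonds change, the electronic energy at B3LYP-D3(BJ)/def2-SVP in the gas phase stands at 35.1 kcal/mol above the complex of the two partners; H5-C4 is 1.40 Å long (bond order 0.47), H3-N6 is 1.05 Å long (0.78), H5-C5 is 1.39 Å long (0.42), O3-H3 is 1.66 Å long (0.12).

The point at 52% of that stretch is not the path's end: its energy stands 19.3 kcal/mol above the minimum at the product end of the path. The calculation gives a reaction energy of 15.8 kcal/mol between the minima at the two ends of the path, in electronic energy at B3LYP-D3(BJ)/def2-SVP in the gas phase.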